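Look first at what sits on the reacting atoms in `O=C1CC[N+:1](=[CH2:5])[N-:6]1.Fc1ccccc1[C:9]#[CH:4]>>O=C1CC[N:1]2[CH2:5][C:9](c3ccccc3F)=[CH:4][N:6]12`. N6 carries the formal negative charge, and it is bonded to the carbonyl carbon on one side and to N1 on the other. N1 carries the formal positive charge and a double bond out to C5, a plain methylene end with two hydrogens. In the alkyne, C9 bears the fluorophenyl ring, while C4 bears only a hydrogen.

As drawn, from left to right, this step is a 1,3-dipolar cycloaddition of an azomethine imine to an alkyne.

Partner A is `[CH2:5]=[N+:1]1CCC(=O)[N-:6]1`, which bears N1, C5 and N6, and partner B is `[CH:4]#[C:9]c1ccccc1F`, which bears C4 and C9. Two new bonds have to form, C5-C9 and N6-C4, and they close a ring onto the one already there. C5-N1 drops to a single bond. C9-C4 is drawn triple in partner B and double in the product.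

Which new bond should get going more readily? The forecaster reasoned that C5 is a strongly electrophilic end. It judged that C9, with its aryl ring, is well suited to accept that interaction. The forecaster pictured N6 as delocalized onto the carbonyl oxygen and expected it to engage later. C5-C9 should then be further along than N6-C4 at the transition state, and it should be the shorter of the two. The forecaster also argued that alkynes are less reactive partners than activated alkenes. It thought that amide-like delocalization stabilizes the dipole, and it judged the barrier from those two points.

Now the saddle point itself. The optimised structure has lengths of 2.27 Å for C5-C9 and 2.12 Å for N6-C4 at the transition state. The forecast of 2.20 Å for C5-C9 was 0.07 Å too short, which counts as a hit. At the nitrogen end, the forecast of 2.50 Å for N6-C4 was 0.38 Å too long. For scale, the product has a C5-C9 distance of 1.53 Å at the product end of the path and an N6-C4 distance of 1.38 Å.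

Next comes the bonding, where by bond order is meant the Wiberg bond order in the IAO basis, by charge the IAO charge, at B3LYP-D3(BJ)/def2-SVP. The bond order of C5-C9 at the transition state, 0.30, and that of N6-C4, 0.33, are about the same. Of the bonds already present, the same structure has C5-N1 with a bond order of 1.42 at the transition state and C9-C4 with a bond order of 2.43. How far have the new bonds come? C5-C9 has covered 30% of the way to its product bond order, and N6-C4 has covered 29% of the way to its product bond order. The blind forecast that C5-C9 would be further along than N6-C4 at the transition state does not hold: C5-C9 and N6-C4 are about equally far along at the transition state. The saddle point is early, and the path runs in one stage.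

How high is the climb? For all that comes now, the level is ωB97M-V/def2-TZVP//B3LYP-D3(BJ)/def2-SVP in the gas phase, the energies are given in free energy (low modes after Grimme, 1 M) and a barrier is counted from the complex of the two partners, unless something else is named. The calculation gives a barrier of 17.8 kcal/mol above the complex of the two partners, in free energy (low modes after Grimme, 1 M) at ωB97M-V/def2-TZVP//B3LYP-D3(BJ)/def2-SVP in the gas phase. The blind forecast of 21.0 kcal/mol for the barrier in free energy (low modes after Grimme, 1 M) above the complex of the two partners at ωB97M-V/def2-TZVP//B3LYP-D3(BJ)/def2-SVP in the gas phase was 3.2 kcal/mol too high.

Which partner gives electrons on the way up? Partner A has given up 0.08 e of charge at the transition state, and partner B has taken up 0.08 e of charge at the transition state. The frontier orbitals of the free molecules offer two routes for that flow: the gap from the HOMO of partner A to the LUMO of partner B at B3LYP-D3(BJ)/def2-SVP, 4.9 eV, and the gap from the HOMO of partner B to the LUMO of partner A at B3LYP-D3(BJ)/def2-SVP, 5.0 eV, are about the same.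

What does it cost, in electronic energy, to bend each partner into shape? The 11.5 kcal/mol of electronic energy to distort partner A, the 10.8 kcal/mol of electronic energy to distort partner B and the electronic interaction energy of -18.4 kcal/mol between them add up to the barrier of 3.9 kcal/mol in electronic energy above the separated molecules at B3LYP-D3(BJ)/def2-SVP in the gas phase.

Where does the step end? The new ring closes with a -46.2 kcal/mol reaction energy between the minima at the two ends of the path, in free energy (low modes after Grimme, 1 M) at ωB97M-V/def2-TZVP//B3LYP-D3(BJ)/def2-SVP in the gas phase.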